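`C[C@@H:9](N)[CH:8]=[C:5]=O`

Notes to self, one step. At the saddle point the reacting atoms H9, C9, C5 and C8 form a ring of four atoms, and every bond that changes lies in it. The full labelled reaction is `C[C@@H:9](N)[CH:8]=[C:5]=O>>C[C@@:9]1(N)[C:5](=O)[CH2:8]1`.

Reading the reactant `C[C@@H:9](N)[CH:8]=[C:5]=O`: C9 carries a methyl group, an amino group and H9, and it is bonded to C8. C8 is doubly bonded to C5, and C5 is doubly bonded to oxygen. In the product `C[C@@:9]1(N)[C:5](=O)[CH2:8]1` the atoms C9, C5 and C8 make up a three-membered carbon ring that keeps the carbonyl group on C5. To get there, C9-H9 breaks and C8-H9 forms, which moves the hydrogen onto the neighbouring carbon. C9-C5 forms as the new bond that shuts the ring. C8-C5 drops to a single bond. C9 keeps its methyl and amino groups throughout, and C8 ends as a methylene group.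

Bookkeeping on the method: the saddle point and the minima on both sides were optimised at B3LYP-D3(BJ)/def2-SVP in the gas phase, and any other level named below is a single point on those geometries.

Open questions. How high is the barrier for shifting a hydrogen and closing a ring in the same step? What does the product cost against the reactant? How far does each number differ from one level to another?

Convention for these notes: energies are given in electronic energy at B3LYP-D3(BJ)/def2-SVP in the gas phase, unless something else is named, and a barrier is counted from the minimum at the reactant end of the path.

For the barrier, on the geometries optimised at B3LYP-D3(BJ)/def2-SVP, the saddle point's and those of the minima on both sides, the barrier in electronic energy above the minimum at the reactant end of the path in the gas phase comes to 69.5 kcal/mol at B3LYP-D3(BJ)/def2-SVP, 71.3 kcal/mol at M06-2X/def2-TZVP and 69.7 kcal/mol at ωB97M-V/def2-TZVP.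

Now the shifts against the geometry's own level, one level after another. In electronic energy in the gas phase, the change from B3LYP-D3(BJ)/def2-SVP to M06-2X/def2-TZVP//B3LYP-D3(BJ)/def2-SVP raises the barrier, counted from the minimum at the reactant end of the path, by 1.8 kcal/mol. In electronic energy in the gas phase, the change from B3LYP-D3(BJ)/def2-SVP to ωB97M-V/def2-TZVP//B3LYP-D3(BJ)/def2-SVP moves the barrier, counted from the minimum at the reactant end of the path, by 0.2 kcal/mol, which counts as about the same.

Then the reaction energy, in the same order of levels. The geometry's own level has a 17.5 kcal/mol reaction energy in electronic energy between the minima at the two ends of the path at B3LYP-D3(BJ)/def2-SVP in the gas phase. The next single point yields an 18.0 kcal/mol reaction energy in electronic energy between the minima at the two ends of the path at M06-2X/def2-TZVP//B3LYP-D3(BJ)/def2-SVP in the gas phase. The remaining single point comes out with a 17.9 kcal/mol reaction energy in electronic energy between the minima at the two ends of the path at ωB97M-V/def2-TZVP//B3LYP-D3(BJ)/def2-SVP in the gas phase.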